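On seeing the structures, the forecaster thought of a fragmentation that should run through a ring of reacting atoms. Let us put the starting material on the board, `OC([CH:3]=[O:1])[CH2:7][CH2:2][OH:8]`, and next to it the two products, `OC1[CH:3]([OH:1])[CH2:7]1` and `[O:8]=[CH2:2]`. We read off what has to happen. H8 leaves O8, and the O8-H8 bond breaks. H8 arrives on the carbonyl oxygen, and O1-H8 forms. The bond C2-C7 breaks, which sets C2 and O8 free as the small carbonyl fragment. C7 then bonds to the former carbonyl carbon, and C7-C3 forms, closing a three-membered ring that carries two hydroxyl groups. Counting round, O1, C3, C7, C2, O8 and H8 make a ring of six reacting atoms.

Now the forecaster's line of thought. The forecaster reasoned that the carbon-carbon bond to be cut has nothing to help it along. It reasoned that the hydroxyl hydrogen should be reluctant to leave and that the carbonyl oxygen should be a mediocre place for it to land. The forecaster argued that the small ring in the product should be costly, so the product side would lie above the reactant. The barrier was therefore expected to exceed that of an ordinary fragmentation of this hydrogen-shuttling type. The forecaster inferred that a climb toward such a product should put the saddle point late. It reasoned that C2-C7 would then be stretched beyond its normal single-bond length, and that C7-C3 should already be closer than a forming carbon-carbon contact usually is.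

We turn to the geometry of the saddle point and begin with the bond that closes the ring. The calculation gives C7-C3 at 1.87 Å at the transition state, to be set beside C7-C3 at 1.52 Å at the product end of the path. On this length: the blind forecast of 2.05 Å for C7-C3 at the transition state was 0.18 Å too long. Next we take the carbon-carbon bond that is cut. It starts with C2-C7 at 1.54 Å at the reactant end of the path, and the calculation then gives C2-C7 at 2.13 Å at the transition state. On this length: the forecast of 2.25 Å for C2-C7 was 0.12 Å too long, which counts as a hit. For the hydrogen in transit the calculation places O1-H8 at 1.16 Å and O8-H8 at 1.24 Å.

How high is the climb? We need a convention on the board: energies are given in electronic energy at ωB97M-V/def2-TZVP//B3LYP-D3(BJ)/def2-SVP in the gas phase, unless something else is named, and a barrier is counted from the minimum at the reactant end of the path. With that fixed, the calculation gives a 64.9 kcal/mol barrier in electronic energy above the minimum at the reactant end of the path at ωB97M-V/def2-TZVP//B3LYP-D3(BJ)/def2-SVP in the gas phase. On the barrier: the blind forecast of 66.0 kcal/mol for the barrier in electronic energy above the minimum at the reactant end of the path at ωB97M-V/def2-TZVP//B3LYP-D3(BJ)/def2-SVP in the gas phase was 1.1 kcal/mol too high, which counts as a hit. For the other end of the path the calculation gives a reaction energy in electronic energy between the minima at the two ends of the path at ωB97M-V/def2-TZVP//B3LYP-D3(BJ)/def2-SVP in the gas phase that comes to 31.3 kcal/mol.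

What remains is the question of where on the way from reactant to products the saddle point stands. For that we look at bond orders, and a word on them is due: the bond orders are of Wiberg's kind, in the IAO basis and the charges are IAO charges, at B3LYP-D3(BJ)/def2-SVP. For the two bonds being made, the bond order of C7-C3 at the transition state, 0.49, and that of O1-H8, 0.47, are about the same. For the two being given up, the bond order of C2-C7 at the transition state, 0.44, and that of O8-H8, 0.39, are about the same. Expressed as progress, C7-C3 has covered 52% of the way to its product bond order at the transition state, and C2-C7 has covered 56% of the way to its product bond order. Over the whole set, on average the four forming and breaking bonds stand at 54% of their change in bond order. The calculation also reports a synchronicity of 0.98 at the transition state. As for the course of the path, the path runs in one stage. On the position of the saddle point: the blind forecast that the transition state would be late does not hold: the saddle point is central.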